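Let us begin with what the forecaster can see: two structures, the list of bonds that change, the level, the medium and the question asked. What it cannot see is a single computed energy, length, bond order or charge. So we stand where it stood and draw the reactant, `[H]/N=[CH:7]/[CH:6](C(=C)C)[C-:8]=[NH2+:1]`. C6 is bonded to C7, to C8, to a hydrogen and to an isopropenyl group. C7 is the imine carbon. C8 bears the formal negative charge, and N1, double-bonded to it, bears the formal positive one. Beside it we draw the product, `[H]/N=[CH:7]/[C:8]([NH2:1])=[CH:6]/C(=C)C`. Here C7 is bonded to C8, N1 is an amino group on C8, and C6 still carries the isopropenyl group. So C8-C7 forms, C6-C7 breaks, C8-N1 drops to a single bond and C8-C6 rises to a double bond.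

The forecaster reasoned that this would be a shift of C7 from C6 to its neighbour C8. It reasoned that C8 would act as a soft, nucleophilic carbon. The forecaster pictured the density on C8 attacking C7 while C6-C7 loosened. It reasoned that the imine nitrogen would take up electron density along the way. The forecaster pictured C7 bridged between C6 and C8 with both bonds partial and long. The neutral conjugated product should be much more stable than the charge-separated reactant, and the step should be strongly downhill. The transition state should therefore look like the reactant and should lie early. The forecaster inferred that C6-C7 should be stretched only slightly and that C8-C7 should still be long. It judged that the double bond of the imine would accept the incoming electrons and that the position of C8 next to C6 would ease the climb. It thought that the isopropenyl group would help at C6 as C6-C7 weakened.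

Now we turn to the calculation, and energies need one convention: barriers are counted from the minimum at the reactant end of the path; unless something else is named they are given in electronic energy, in the gas phase, at ωB97M-V/def2-TZVP//B3LYP-D3(BJ)/def2-SVP. The whole step comes with a reaction energy in electronic energy between the minima at the two ends of the path at ωB97M-V/def2-TZVP//B3LYP-D3(BJ)/def2-SVP in the gas phase that comes to -35.2 kcal/mol. How high is the climb? The calculation puts it at a barrier of 31.0 kcal/mol in electronic energy above the minimum at the reactant end of the path at ωB97M-V/def2-TZVP//B3LYP-D3(BJ)/def2-SVP in the gas phase. The blind forecast of 17.0 kcal/mol for the barrier in electronic energy above the minimum at the reactant end of the path at ωB97M-V/def2-TZVP//B3LYP-D3(BJ)/def2-SVP in the gas phase came out 14.0 kcal/mol too low.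

Next we take the bond that C7 leaves. The optimised structures have C6-C7 at 1.51 Å at the reactant end of the path and C6-C7 at 1.74 Å at the transition state. The forecast of 1.80 Å for C6-C7 came out 0.06 Å too long, which counts as a hit. Then we cross to the new bond on the other side of C7. The product has C8-C7 at 1.48 Å at the product end of the path, and the saddle point has C8-C7 at 1.72 Å at the transition state. The forecast of 2.05 Å for C8-C7 came out 0.33 Å too long. Side by side, C8-C7 at the transition state, 1.72 Å, and C6-C7, 1.74 Å, are about the same.

To look inside the saddle point we need one more convention: by bond order is meant the Wiberg bond order in the IAO basis, by charge the IAO charge, at B3LYP-D3(BJ)/def2-SVP. On C8 we read C8 with a charge of -0.15 e at the reactant end of the path beside C8 with a charge of -0.05 e at the transition state. On C7 we read C7 with a charge of 0.05 e at the reactant end of the path beside C7 with a charge of 0.06 e at the transition state. On C6 we read C6 with a charge of -0.15 e at the reactant end of the path beside C6 with a charge of -0.12 e at the transition state.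

Now the bonds themselves. At the saddle point the two bonds to C7 carry a bond order of 0.61 for C8-C7 and a bond order of 0.61 for C6-C7. The two remaining bonds on our list show a bond order of 1.38 for C8-N1 and a bond order of 1.24 for C8-C6. How far has each bond to C7 come? C8-C7 has covered 56% of the way to its product bond order, and C6-C7 has covered 39% of the way to its product bond order. At the transition state, C6-C7 is less advanced than C8-C7. On average the two forming and breaking bonds stand at 47% of their change in bond order at the transition state, with a synchronicity of 0.83 at the transition state. Along the path the bonds change in one stage. Where, then, does the saddle point stand along the path? The blind forecast that the transition state would be early does not hold: the transition state is central.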